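Two single bonds trade places in `C[C:5](C)=[C:7](O)[CH:4](N)[OH:8]>>C[C:5](C)([OH:8])/[C:7](O)=[CH:4]/N`: C4-O8 breaks and C5-O8 forms. As drawn, the reactant is an enol whose double bond carries two methyl groups at one end; the other end carries a hydroxyl group and a carbon with an amino and a hydroxyl group. The product is a tertiary alcohol beside a new enol double bond that ends at the amino-bearing carbon. The reacting atoms form a ring of four atoms at the transition state.

Reactant end of the path, transition state, product end: in that order, the labelled atoms' IAO charges, at B3LYP-D3(BJ)/def2-SVP, in e: C5 -0.07, 0.15, 0.23; C7 0.19, 0.10, 0.09; C4 0.19, 0.10, -0.07; O8 -0.56, -0.82, -0.54. O8 is the oxygen of the migrating hydroxyl group, and at the transition state O8 is more negative than at the reactant end of the path, by 0.26 e, and than at the product end, by 0.28 e. C5 is the alkene carbon with the two methyl groups, the place where the hydroxyl group arrives, and on the way to the transition state C5 has become more positive by 0.22 e: the largest such shift among the labelled atoms. Taken together, the labelled atoms bear more charge, whatever its sign, at the transition state than at either end of the path.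

Once more in the order reactant end of the path, transition state, product end, the bonds that change have these Wiberg orders (IAO basis, at B3LYP-D3(BJ)/def2-SVP): C5-O8 0.01, 0.28, 0.95; C4-O8 0.92, 0.28, 0.01; C5-C7 1.76, 1.45, 0.96; C7-C4 0.97, 1.27, 1.74. C4 is the carbon that bears the amino group and gives up the hydroxyl group to the dimethyl-substituted carbon; at the transition state C4-O8, which breaks, has gone through 70% of its change in bond order, the most among the bonds that form or break, and C5-O8, which forms, through 28%, the least. Reactant end of the path, transition state, product end: in that order, the sum of the Wiberg orders of the changing bonds that end at one atom: O8 (C5-O8 and C4-O8): 0.93, 0.56, 0.96, the transition state's the lowest of the three; C5 (C5-O8 and C5-C7): 1.77, 1.73, 1.91, the transition state's neither the lowest nor the highest of the three by as much as 0.10. Where a labelled atom with two or more changing bonds is more negative at the transition state than at either end of the path, the sum of these bonds' orders is lowest at the transition state, by 0.10 or more against both ends, in 95 of every 100 such atoms in the steps computed for this set as this one was, neither lowest nor highest by that much in 5, and highest in 0; O8 belongs to the 95 with the lowest sum at the transition state. For this passage of the hydroxyl group across the three-carbon chain, the calculation yields a 55.3 kcal/mol barrier in electronic energy above the minimum at the reactant end of the path at ωB97M-V/def2-TZVP//B3LYP-D3(BJ)/def2-SVP in the gas phase.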